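`O=[C:5]([CH:1]=[N+:4]=[N-:9])[CH2:3]C1OCCO1>>[N:9]#[N:4].O=[C:5]=[CH:1][CH2:3]C1OCCO1`

`O=[C:5]([CH:1]=[N+:4]=[N-:9])[CH2:3]c1ccccn1>>[N:9]#[N:4].O=[C:5]=[CH:1][CH2:3]c1ccccn1`

As drawn, from left to right, either reaction is a Wolff rearrangement.

The single change between the two structures is the group on C3, which gives the 1,3-dioxolan-2-yl member and the 2-pyridyl member their names. In the 1,3-dioxolan-2-yl member this group is a saturated five-membered ring of three carbons and two oxygens, attached through the carbon between the two oxygens. In the 2-pyridyl member it is a six-membered ring of five carbons and one nitrogen, attached through the carbon next to that nitrogen. Each reactant is a diazo ketone: the carbonyl carbon C5 is bonded to the methylene carbon C3 and to C1, and C1 carries one hydrogen and the diazo unit N4-N9. The bond changes are the same in both reactions. C1-N4 breaks, C3-C5 breaks and C3-C1 forms, which moves C3 from C5 to C1. C5-C1 rises to a double bond. The changed group stands directly on C3, an atom that loses one bond and gains another. The products of each reaction are molecular nitrogen, with N4 and N9 joined by a triple bond, and a ketene in which C5 is double-bonded to its oxygen and to C1, and C1 carries C3 with its group.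

Every barrier below is an electronic energy in the gas phase; both levels are asked on one set of geometries, optimised at B3LYP-D3(BJ)/def2-SVP; for either member a barrier is the height above the reactant at its lowest located minimum; which barrier is the lower is said only for gaps over 1.0 kcal/mol. At M06-2X/def2-TZVP the calculation gives 36.8 kcal/mol for the 1,3-dioxolan-2-yl member and 37.8 kcal/mol for the 2-pyridyl member, a gap of 1.0 kcal/mol: too close to call. The 1,3-dioxolan-2-yl member comes to a barrier of 32.4 kcal/mol at ωB97M-V/def2-TZVP, the 2-pyridyl member to one of 33.7 kcal/mol: the 1,3-dioxolan-2-yl member has the lower one, by 1.3 kcal/mol. Set against M06-2X/def2-TZVP, ωB97M-V/def2-TZVP moves the 1,3-dioxolan-2-yl member's barrier by -4.4 kcal/mol and the 2-pyridyl member's by -4.1 kcal/mol; the 2-pyridyl member's barrier less the 1,3-dioxolan-2-yl member's makes a gap of +1.0 kcal/mol before the change and of +1.3 kcal/mol after, a move of 0.3 kcal/mol. For the 135 pairs counted in this class, which 108 reactions make up, a single barrier moves by a median of 4.1 kcal/mol, the gap of a pair by a median of 0.3 kcal/mol, signs left aside; eight of ten gaps keep within 0.5 kcal/mol; 82 of the pairs have a gap that is called at M06-2X/def2-TZVP: at ωB97M-V/def2-TZVP the order is kept in 81 of these, turned round in none and too close to call in 1; this pair is among those counted. When a further pair of the class is taken up, the gap at ωB97M-V/def2-TZVP is estimated as the gap at M06-2X/def2-TZVP, plus or minus 0.5 kcal/mol in eight cases of ten; the barriers themselves move at least twice as far: 4.1 kcal/mol in the median against 0.3 kcal/mol; how true either level is lies outside these numbers. For this pair the gap's move is 0.3 kcal/mol: within the 0.5 kcal/mol of eight in ten; and an order that cannot be called at M06-2X/def2-TZVP is called at ωB97M-V/def2-TZVP: the lower barrier is the 1,3-dioxolan-2-yl member's.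

How often such an estimate holds was counted on some computed cases of the class; for further cases it may hold less often.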